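Start with what you can read off the drawing: `CC(=O)[N-:3]/[N+:1](C)=[N:9]/C.C/[CH:2]=[CH:5]\C>>CC(=O)[N:3]1[N:1](C)[N:9](C)[C@@H:2](C)[C@H:5]1C`. The step drawn here, read from left to right, is a 1,3-dipolar cycloaddition of an azimine to an alkene. What do you have on the left? Two separate molecules, the azimine `C/[N:9]=[N+:1](\C)[N-:3]C(C)=O` and the alkene `C/[CH:2]=[CH:5]\C`. Which groups sit on the reacting atoms? In the azimine, a chain of three nitrogens runs from N3 through N1 to N9. N3, at one end, carries an acetyl group and the formal negative charge. N1, in the middle, carries a methyl group and the formal positive charge. N9, at the other end, carries a methyl group, and N9-N1 is drawn as a double bond. In the alkene, C2 and C5 each carry one methyl group and one hydrogen, and the two methyl groups are drawn on the same side of the double bond C2-C5. And on the right? You have one molecule, `CC(=O)[N:3]1[C@H:5](C)[C@H:2](C)[N:9](C)[N:1]1C`, with a ring of five atoms: three nitrogens and two carbons. It is drawn with no formal charges. Which bonds are new? N9-C2 forms, and N3-C5 forms. Which are gone? No bond breaks outright: N9-N1 drops to a single bond, and C2-C5 drops to a single bond. C2 and C5 are drawn as stereocentres in the product.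

Everything here is at B3LYP-D3(BJ)/def2-SVP in the gas phase, the geometries and harmonic frequencies too; both reaction energies are taken between the separate, relaxed molecules of the two sides, the reactant side's energy being taken off the product side's; throughout this class two molecules become one; free energies are for ideal gases at 298.15 K, each species at 1 atm. In electronic energy the reaction energy is -48.6 kcal/mol, in free energy -29.2 kcal/mol: this step's correction comes to +19.4 kcal/mol. Two molecules end as one, so free motion has turned into vibration: the entropy term alone comes to +15.8 kcal/mol; the remaining +3.6 kcal/mol of the correction comes from zero-point energy and thermal enthalpy. For the 22,021 computed steps of whatever class in which two molecules become one, the largest with 28 non-hydrogen atoms, the median of the corrections is +18.1 kcal/mol and four in five fall between +16.1 kcal/mol and +19.7 kcal/mol; for a step whose class is not counted, that gives: electronic reaction energy plus 18.1 kcal/mol, margin 2.0 kcal/mol. That margin comes from the classes counted, most of them cycloadditions, and does not hold for every class: many steps that join two molecules add only about 15 kcal/mol. Among 232 counted steps of this class the median correction is +19.0 kcal/mol; +17.4 kcal/mol to +19.8 kcal/mol holds four in five; the step told here stands inside that range. The reaction energy in free energy of a further step of this class is estimated by its electronic reaction energy plus 19.0 kcal/mol, the margin being 1.6 kcal/mol (how far that range reaches from its median); such a margin covers the correction alone and says nothing of how accurate either reaction energy is. Here the rule by the count of molecules yields -30.5 kcal/mol and the calculation -29.2 kcal/mol: a gap of 1.3 kcal/mol, inside that rule's margin of 2.0 kcal/mol. With the class's median instead, -48.6 kcal/mol plus 19.0 kcal/mol makes -29.6 kcal/mol, 0.4 kcal/mol away from the computed -29.2 kcal/mol, inside the class's margin of 1.6 kcal/mol; on this step the class's rule is the closer of the two.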